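The question is what happens in the step `CC[S:5][O:8][CH2:1][C:4]#[C:2]CC(=O)OC>>CC[S@:5](=[O:8])[C:2](CC(=O)OC)=[C:4]=[CH2:1]`, how high its barrier stands and what its transition state looks like.

The forecaster had the two structures, the bonds that change, the level, the medium and the question, and it saw no number of the calculation. In the reactant, S5 carries the ethyl group and is bonded to O8. O8 is bonded to the methylene carbon C1, C1 to the alkyne carbon C4, and C4 by a triple bond to C2. C2 carries a second methylene, and that methylene carries the methyl ester group. Counting along the chain from S5 through O8, C1 and C4 to C2 gives five atoms, so the new bond joins the two ends of that chain. C2-S5 forms and C1-O8 breaks. C4-C1 rises to a double bond, O8-S5 rises to a double bond, and C2-C4 is drawn as a double bond in the product, where C2, C4 and C1 make up the allene.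

As drawn, from left to right, this step is a [2,3]-sigmatropic rearrangement of a propargylic sulfenate to an allenyl sulfoxide.

The forecaster pictured these five atoms as one ring with electrons moving around it. It reasoned that the step should be strongly downhill, with a sulfur-oxygen double bond and a sulfur-carbon bond replacing a weak oxygen-carbon link. That driving force should pull the transition state toward the reactant side. The forecaster argued that the cyclic geometry would still force both bonds to be substantially engaged. The forecaster concluded that the transition state would be central. The forecaster expected C1-O8 to be clearly stretched at that point. It expected C2-S5 to stay long because sulfur bonds would run long and this one would be only partly made. The forecaster judged the rearrangement facile and guessed a barrier to match.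

Now the calculation. On this path, the path has a single stage. The saddle point has a single imaginary frequency of 376i cm-1. C1-O8 makes up 91% of the stretching of the two forming and breaking bonds in the imaginary mode, and C2-S5 makes up 9% of the stretching of the two forming and breaking bonds in the imaginary mode.

Next, the breaking bond. The optimised structures have C1-O8 measuring 1.42 Å at the reactant end of the path and C1-O8 measuring 1.79 Å at the transition state. The forecast of 1.95 Å for C1-O8 proved 0.16 Å too long.

On the sulfur side of the ring, the calculation places C2-S5 measuring 1.85 Å at the product end of the path and C2-S5 measuring 2.15 Å at the transition state. The forecast of 2.45 Å for C2-S5 proved 0.30 Å too long.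

How far have the bonds come? Charges are IAO charges and bond orders are Wiberg bond orders in the IAO basis, at B3LYP-D3(BJ)/def2-SVP. The saddle point carries a C2-S5 bond order of 0.51 at the transition state and a C1-O8 bond order of 0.54. The other ring bonds show a C4-C1 bond order of 1.38, an O8-S5 bond order of 1.08 and a C2-C4 bond order of 2.21. At the sulfur end of the ring, the calculation sets S5 with a charge of 0.30 e at the reactant end of the path beside S5 with a charge of 0.71 e at the transition state. The neighbouring oxygen has O8 with a charge of -0.50 e at the reactant end of the path and O8 with a charge of -0.64 e at the transition state. Expressed as progress, C2-S5 stands at 64% of its change in bond order, and C1-O8 stands at 44% of its change in bond order. At the transition state, C2-S5 is further along than C1-O8. The two forming and breaking bonds have made 54% of their change in bond order on average at the transition state. The blind forecast that the transition state would be central holds: the transition state is central.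

What remains is the height of the step. Unless the sentence names something else, read every energy as electronic energy at ωB97M-V/def2-TZVP on geometries from B3LYP-D3(BJ)/def2-SVP in the gas phase and every barrier as measured from the reactant at its lowest located minimum. The step comes with a -4.0 kcal/mol reaction energy at ωB97M-V/def2-TZVP//B3LYP-D3(BJ)/def2-SVP in the gas phase, in electronic energy, between the reactant and the product, each at its lowest located minimum. The climb comes out as a barrier of 21.5 kcal/mol at ωB97M-V/def2-TZVP//B3LYP-D3(BJ)/def2-SVP in the gas phase, in electronic energy, above the reactant at its lowest located minimum. The blind forecast of 18.0 kcal/mol for the barrier in electronic energy above the reactant at its lowest located minimum at ωB97M-V/def2-TZVP//B3LYP-D3(BJ)/def2-SVP in the gas phase proved 3.5 kcal/mol too low.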